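Start with the groups you can read off this drawing, `FC(F)(F)[C:4](=[O:5])[O:1][CH2:6][CH2:3]C(F)(F)F>>FC(F)(F)[C:4]([OH:5])=[O:1].FC(F)(F)[CH:3]=[CH2:6]`: one trifluoromethyl group sits on the carbonyl carbon C4, and another sits on C3. The step drawn here, read from left to right, is an ester pyrolysis (syn elimination of an acid from a carboxylic or carbonic ester). What do you have on the left? One molecule, `[O:5]=[C:4]([O:1][CH2:6][CH2:3]C(F)(F)F)C(F)(F)F`, a trifluoroacetate ester: C4 carries the doubly bonded O5 and the singly bonded O1, and O1 is joined to the methylene carbon C6, which is joined to C3. C3 is a methylene carbon too, and H3 is one of its two hydrogens. And on the right? Two molecules: `[O:1]=[C:4]([OH:5])C(F)(F)F` is trifluoroacetic acid, and `[CH2:6]=[CH:3]C(F)(F)F` is the alkene trifluoropropene, with its trifluoromethyl group on C3 and two hydrogens on C6. Which bonds are gone? C3-H3 breaks and C6-O1 breaks. Which bond is new? O5-H3 forms: H3 passes from C3 to O5, the hydroxyl oxygen of the acid. And the bonds that remain between the reacting atoms? C3-C6 rises to a double bond, O1-C4 rises to a double bond, and C4-O5 drops to a single bond. At the transition state, O5, C4, O1, C6, C3 and H3 form a ring of six atoms.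

Each reaction energy is taken between the separate, relaxed molecules of the two sides; the comparison is of electronic energies in the gas phase; the geometries come from B3LYP-D3(BJ)/def2-SVP and stay the same at both levels. The reaction energy of this step is 23.5 kcal/mol at B3LYP-D3(BJ)/def2-SVP, 17.6 kcal/mol at B3LYP-D3(BJ)/def2-TZVP, a shift of -5.9 kcal/mol. For this class (220 counted steps), shifts run from -6.3 kcal/mol to -4.7 kcal/mol in eight cases of ten, with a median of -5.3 kcal/mol; this step, one of those counted, lies inside that span. On a further step of the class, the reaction energy at B3LYP-D3(BJ)/def2-TZVP is estimated as the one at B3LYP-D3(BJ)/def2-SVP less 5.3 kcal/mol, give or take 1.0 kcal/mol, that span's farthest reach from its median; what the margin covers is the shift's spread among the counted steps, not the error of either level. Applied to this step, the rule turns 23.5 kcal/mol into 18.2 kcal/mol (less 5.3 kcal/mol); at B3LYP-D3(BJ)/def2-TZVP the calculation gives 17.6 kcal/mol; 0.6 kcal/mol apart, inside the margin.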